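Which bonds change, and between which labelled atoms, in the step `C[C:7](=O)[O:1]/[CH:3]=[CH:2]\[CH:6]=[N:4]\c1ccc([N+](=O)[O-])cc1>>C[C:7](=O)[N:4](c1ccc([N+](=O)[O-])cc1)/[CH:6]=[CH:2]\[CH:3]=[O:1]`? C7 is the carbonyl carbon of an acetyl group, with a methyl group and a doubly bonded oxygen on it, and in the reactant its third partner is O1. O1 links that acetyl group to C3, so the reactant is an ester of an enol. N4 is an imine nitrogen, doubly bonded to C6 and singly bonded to a phenyl ring that carries a nitro group para to N4. C3, C2 and C6 each carry one hydrogen and make up the chain between O1 and N4, with a double bond between C3 and C2 and a single bond between C2 and C6.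

As drawn, from left to right, this step is a 1,5-shift of an acyl group from oxygen to nitrogen.

The bond N4-C7 forms and O1-C7 breaks. In the product C7 is the carbonyl carbon of an amide, whose nitrogen N4 carries the acetyl group, the nitrophenyl ring and C6. Along the chain, N4-C6 drops to a single bond, C6-C2 rises to a double bond, C2-C3 drops to a single bond and C3-O1 rises to a double bond. O1, bonded to C3 alone, is the oxygen of an aldehyde, and C3, with its hydrogen, is the aldehyde carbon.

Barriers are heights above the reactant at its lowest located minimum; barriers are told in electronic energy, at B3LYP-D3(BJ)/def2-SVP; no structure was relaxed in a solvent model: each such model acts on the gas-phase geometries as they are. This step's barrier is 14.2 kcal/mol in the gas phase and 13.7 kcal/mol in a conductor-like polarizable continuum model of acetonitrile, and the shift is -0.5 kcal/mol. In the class as counted, 155 steps, the shift of the barrier has -1.8 kcal/mol as its median and -2.9 kcal/mol to -0.5 kcal/mol as the span of eight in ten; this step, itself counted, lies at the upper edge of that span. If a further step of this class is in question, to get the barrier in the conductor-like model of acetonitrile, take 1.8 kcal/mol off the one in the gas phase; the margin that goes with the estimate is 1.3 kcal/mol, the span's greatest distance from the median; no error of a continuum model is in that margin, only the spread of the shift; the margin of this class is larger than half of its median shift (1.3 kcal/mol against 1.8 kcal/mol): in eight of ten counted steps the barrier shifts the same way, by -2.9 kcal/mol at one end and -0.5 kcal/mol at the other. On the present step 14.2 kcal/mol less 1.8 kcal/mol comes out at 12.4 kcal/mol, and the calculation in the conductor-like model of acetonitrile has 13.7 kcal/mol; the gap, 1.3 kcal/mol, lies inside the margin; without the 1.8 kcal/mol of the rule the gap is 0.5 kcal/mol, the smaller of the two: here the 1.8 kcal/mol takes the estimate further off.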